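Two bonds have to break in `C=[C:4]1[O:7][C:6](=O)[C@@:1]1(C)C(=O)N(C)C>>C=[C:4]=[C:1](C)C(=O)N(C)C.O=[C:6]=[O:7]`: C1-C6 and O7-C4. No pair of atoms that stands apart in the reactant ends up bonded. What else can be read off the drawing? The reactant holds a four-membered ring with an exocyclic methylene end. C1 carries a methyl group and the dimethylamide group, and both stay on it. C1-C4 rises to a double bond, and C6-O7 rises to a double bond. C6 leaves with O7 and its own carbonyl oxygen as carbon dioxide. As drawn, from left to right, this step is a loss of carbon dioxide from a 4-alkylidene beta-lactone to an allene.

What does it cost to reach the saddle point between these two ends? And what does "cost" mean here: which kind of energy, counted from where? A careful reader asks for that convention before taking any number. Energies are given in electronic energy at ωB97M-V/def2-TZVP//B3LYP-D3(BJ)/def2-SVP in the gas phase, unless something else is named, and a barrier is counted from the reactant at its lowest located minimum. For this step the calculation finds a 50.7 kcal/mol barrier in electronic energy above the reactant at its lowest located minimum at ωB97M-V/def2-TZVP//B3LYP-D3(BJ)/def2-SVP in the gas phase.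

Is that bare electronic figure the one to quote? The vibrations have a claim on it, so the zero-point energy comes next. With that term included, the step has a 47.6 kcal/mol barrier in electronic energy with zero-point energy above the reactant at its lowest located minimum at ωB97M-V/def2-TZVP//B3LYP-D3(BJ)/def2-SVP in the gas phase. How large is the correction on its own? Going from electronic energy to electronic energy with zero-point energy at B3LYP-D3(BJ)/def2-SVP in the gas phase lowers the barrier, counted from the reactant at its lowest located minimum, by 3.1 kcal/mol.

The next quantity needs a definition. The enthalpy of activation is the difference in enthalpy between the saddle point and the reactant, and it takes in the zero-point energy together with the thermal energy of each. In enthalpy the step has a 48.1 kcal/mol barrier in enthalpy above the reactant at its lowest located minimum at ωB97M-V/def2-TZVP//B3LYP-D3(BJ)/def2-SVP in the gas phase. And the correction here? Going from electronic energy to enthalpy at B3LYP-D3(BJ)/def2-SVP in the gas phase lowers the barrier, counted from the reactant at its lowest located minimum, by 2.6 kcal/mol.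

What does free energy do to the figure? In the harmonic treatment the step has a 46.9 kcal/mol barrier in free energy (harmonic, 1 atm) above the reactant at its lowest located minimum at ωB97M-V/def2-TZVP//B3LYP-D3(BJ)/def2-SVP in the gas phase. Once more the correction can be asked for by itself. Going from electronic energy to free energy (harmonic, 1 atm) at B3LYP-D3(BJ)/def2-SVP in the gas phase lowers the barrier, counted from the reactant at its lowest located minimum, by 3.8 kcal/mol.

That harmonic figure leaves the low modes open, so what happens when they are handled differently? The treatment after Grimme gives a 47.2 kcal/mol barrier in free energy (low modes after Grimme, 1 atm) above the reactant at its lowest located minimum at ωB97M-V/def2-TZVP//B3LYP-D3(BJ)/def2-SVP in the gas phase. One choice still stands: the standard state. What does the other standard state give? The harmonic treatment there comes to a 46.9 kcal/mol barrier in free energy (harmonic, 1 M) above the reactant at its lowest located minimum at ωB97M-V/def2-TZVP//B3LYP-D3(BJ)/def2-SVP in the gas phase, and the treatment after Grimme comes to a 47.2 kcal/mol barrier in free energy (low modes after Grimme, 1 M) above the reactant at its lowest located minimum at ωB97M-V/def2-TZVP//B3LYP-D3(BJ)/def2-SVP in the gas phase.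

Where does the step lead once the saddle point is passed? The step shows a reaction energy in electronic energy between the minima at the two ends of the path at B3LYP-D3(BJ)/def2-SVP in the gas phase that comes to -7.0 kcal/mol. The step has a reaction energy in electronic energy between the minima at the two ends of the path at ωB97M-V/def2-TZVP//B3LYP-D3(BJ)/def2-SVP in the gas phase that comes to -4.4 kcal/mol.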